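The bond that forms and the bond that breaks both sit at the ipso carbon of the thienyl ring, in this step: `[Pd+:1]([c:6]1c(n[nH]c1NC(=O)NCc1ccccc1)-c1ncccc1)(<-[OH:4][B-:3]([c:5]1sccc1)(O)O)<-[P:2](C)(C)c1ccccc1>>[Pd:1]([c:5]1cccs1)(<-[P:2](C)(C)c1ccccc1)([c:6]1c([nH]nc1-c1ccccn1)NC(=O)NCc1ccccc1)<-[OH:4][B:3](O)O`. Pd1-C5 forms and C5-B3 breaks. What happens here is an aryl transfer from boron to palladium (a transmetalation). Pd1 carries a positive charge and holds C6 of a pyrazole ring that bears a pyridyl group and a benzyl urea chain, while B3 carries a negative charge, the thienyl ring, O4 and two further hydroxyl groups. At the start C5 is bound to B3 and already reaches the fourth site on Pd1. P2 belongs to dimethylphenylphosphine. Both geometries and energies were produced by OrbMol v2, which is a neural network potential.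

Working from the drawing alone, the forecaster reasoned that the positive palladium had an open site opposite the phosphine, and that the boronate, tethered through O4, had already offered C5 to that site. It judged the small ring through Pd1, O4, B3 and C5 to be pre-organised, with little reorganisation needed beyond shifting the C5-B3 electron pair onto palladium. It took the electron-rich thienyl ring to be nucleophilic at C5 and only weakly held by boron, and it gave the compact phosphine little crowding to add. It placed the pyrazolyl group at C6 next to C5 and opposite O4, and thought this weakened the oxygen link without hindering the transfer. In the gas phase it saw a charge-separated zwitterion collapsing to a neutral diorganopalladium with a weakly held boric acid, and it took this neutralisation as a strong driving force, pointing to a low barrier and a clearly downhill step. It pictured an early to intermediate saddle point, with the Pd1-C5 contact tightened but still short of its final length, and C5-B3 stretched as boron began to flatten while C5 bridged both centres.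

How far does the path climb? Counting starts at the starting form, with gas-phase electronic energy, save where noted. The computation finds a saddle point 11.3 kcal/mol above the start in electronic energy. The barrier comes from one initial conformer. On the barrier in electronic energy the forecaster offered 9.0 kcal/mol, which is 2.3 kcal/mol too low. Thermal terms give 11.3 kcal/mol as the free energy of activation at 298 K (low modes treated after Grimme). The end lies 3.6 kcal/mol above the start in electronic energy, and the free energy of the step at 298 K comes to 3.2 kcal/mol. On the end minus the start in electronic energy the forecaster said -18.0 kcal/mol, which is 21.6 kcal/mol too low. The profile also holds a barrier of 7.7 kcal/mol in electronic energy for the way back.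

The geometry completes the answer. Around Pd1, C5 faces P2 and O4 faces C6 in the transition state. Pd1-C5 measures 2.13 Å at the saddle point, against 2.38 Å before the step and 2.05 Å after the step. For the forming bond at the saddle point the forecast stood at 2.22 Å, 0.09 Å too long. C5-B3 is 1.66 Å before the step and 2.07 Å at the saddle point. On the breaking bond at the saddle point the forecaster named 1.90 Å, which is 0.17 Å too short. B3-O4 is 1.55 Å before the step, 1.47 Å at the saddle and 1.41 Å after the step. The potential was fitted to ωB97M-V/def2-TZVPD. Before the step Pd1-O4 is 2.12 Å, at the transition state 2.15 Å, and Pd1-P2 runs from 2.25 Å through 2.29 Å at the saddle point to 2.35 Å. The angle P2-Pd1-C5 moves from 177° at the saddle point to 175° after the step. Only this step of the coupling was computed, starting from the bound boronate.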